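Two bonds have to be made in `Cl[C:10]([CH:8]=[C:1]=[O:3])=[O:4].C[C:9](c1cccc([N+](=O)[O-])c1)=[O:5]>>C[C@:9]1(c2cccc([N+](=O)[O-])c2)[O:4][C:10](Cl)=[CH:8][C:1](=[O:3])[O:5]1`: O4-C9 and C1-O5. No bond breaks outright, yet the drawing demands more than these two closures: C9-O5 drops to a single bond, O4-C10 drops to a single bond, C8-C1 drops to a single bond, and C10-C8 rises to a double bond.

The step drawn here, read from left to right, is a [4+2] cycloaddition of an alpha-oxoketene with a carbonyl compound to a 1,3-dioxin-4-one.

Read the two molecules one at a time. In `[O:3]=[C:1]=[CH:8][C:10](=[O:4])Cl`, C1 is the ketene carbon, joined by double bonds to C8 and to O3. C8 carries one hydrogen and links C1 to C10, and C10 carries the chlorine and the doubly bound O4. The atoms O4, C10, C8 and C1 thus make up a chain of four atoms. In `C[C:9](=[O:5])c1cccc([N+](=O)[O-])c1`, C9 carries a methyl group and a phenyl ring with a nitro group, and it is doubly bound to O5. Those two atoms make up the carbonyl group that joins the ends of the chain, O4 going to C9 and C1 going to O5. The product `C[C@@:9]1(c2cccc([N+](=O)[O-])c2)[O:5][C:1](=[O:3])[CH:8]=[C:10](Cl)[O:4]1` holds a six-membered ring with two oxygen atoms in it. In the drawing, the methyl group and the phenyl ring stay on C9, the chlorine stays on C10, C8 keeps its hydrogen, and O3 stays on C1, outside the ring.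

For all that comes, the level is B3LYP-D3(BJ)/def2-SVP in the gas phase and the energies are given in electronic energy, unless something else is named; a barrier is counted from the complex of the two partners. Likewise, the bond orders are of Wiberg's kind, in the IAO basis.

The atoms to watch are the pair C1 and O5 and the pair O4 and C9. At 25% of the stretch of the path in which the bonds change the electronic energy at B3LYP-D3(BJ)/def2-SVP in the gas phase is 7.7 kcal/mol above the complex of the two partners, with O4-C9 at 2.43 Å (bond order 0.04), C1-O5 at 2.10 Å (0.19).

Where does the transition state lie? The transition state comes at 51% of the stretch of the path in which the bonds change.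

How high is it? The climb comes out as a 9.5 kcal/mol barrier in electronic energy above the complex of the two partners at B3LYP-D3(BJ)/def2-SVP in the gas phase. Beside it stands an 11.9 kcal/mol barrier in electronic energy above the complex of the two partners at ωB97M-V/def2-TZVP//B3LYP-D3(BJ)/def2-SVP in the gas phase.

Back to the pair C1 and O5 and the pair O4 and C9. At 51% of the stretch of the path in which the bonds change the electronic energy at B3LYP-D3(BJ)/def2-SVP in the gas phase is 9.5 kcal/mol above the complex of the two partners, with O4-C9 at 2.24 Å (bond order 0.13), C1-O5 at 1.75 Å (0.46). The point at 51% of that stretch is not the path's end: its energy stands 17.8 kcal/mol above the minimum at the product end of the path. The calculation gives a reaction energy in electronic energy between the minima at the two ends of the path at B3LYP-D3(BJ)/def2-SVP in the gas phase that comes to -8.3 kcal/mol.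

Which of the two new bonds has come further at the transition state? At the transition state, O4-C9 is less advanced than C1-O5.

And over the whole path, do O4-C9 and C1-O5 change together or one after the other? Along the path O4-C9 lags behind C1-O5. Along the path the bonds change in one stage. In the calculation, C1-O5 reaches half of its change at 53% of the stretch of the path in which the bonds change, and O4-C9 reaches half of its change at 76% of that stretch.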